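`C[C@H:3]([C:9]#[CH:8])[CH2:2][C:1]#[N:4]`

What could be said from the drawings alone? The forecaster thought first of the cost of the product. It reasoned that the reactant carries no special burden of its own, whereas the product would hold a three-membered unsaturated ring and a cumulated carbon-nitrogen unit that it judged poorer than a cyano group. The forecaster concluded that the transition state should look like the product. It pictured the small ring close to closed, the bond from C3 to C2 stretched out, and the nitrogen drawn in toward C9. The forecaster argued that the methyl group on C3 would help little. It thought the nitrile nitrogen a poor nucleophile toward a plain alkyne and the terminal alkyne carbon a poor electrophile, so it expected that the new bonds would pay back little. A barrier standing above the reaction energy was what the forecaster expected.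

What has to be known before any of this can be weighed? To begin with, the structures themselves. The reactant is `C[C@H:3]([C:9]#[CH:8])[CH2:2][C:1]#[N:4]` and the product is `C[C@@H:3]1[CH:8]=[C:9]1[N:4]=[C:1]=[CH2:2]`. Read side by side, the two drawings show that C3-C8 forms and N4-C9 forms, while C3-C2 breaks. In the product C3, C8 and C9 make a ring of three, and C2, C1 and N4 make a chain of two cumulated double bonds hanging on C9. The reacting atoms at the saddle point form a ring of six.

Whose numbers are these, and of what kind?

The data set of Grambow, Pattanaik and Green gives the saddle point and the energies at ωB97X-D3/def2-TZVP: electronic energies with zero-point energy in the gas phase, each side as the set optimised it. Ours, at B3LYP-D3(BJ)/def2-SVP on the set's geometries, are the bond orders (Wiberg, IAO basis), the IAO charges and any energy named at that level. The set checked that the motion of the imaginary mode fits the bonds that change, and it reports no path followed down from the saddle point.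

How long are the three bonds at the saddle point? The calculation gives lengths of 2.17 Å for C3-C8 and 1.73 Å for N4-C9 and 2.33 Å for C3-C2 at the transition state. Against what are these lengths to be read? For the breaking bond the calculation gives C3-C2 measuring 1.54 Å in the reactant. For the two new bonds it gives C3-C8 measuring 1.52 Å in the product and N4-C9 measuring 1.38 Å.

Lengths alone do not tell what share of a bond is there, and that is a question for the bond orders. The calculation gives a bond order of 0.35 for C3-C2 at the transition state. On the two new bonds: the bond order of C3-C8 at the transition state, 0.42, is smaller than that of N4-C9, 0.57. What of the neighbours in the ring of six? The calculation gives a bond order of 1.52 for C2-C1 at the transition state, a bond order of 2.25 for C1-N4 and a bond order of 2.27 for C9-C8.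

How far has each bond come, counted as a share of its own change? On the breaking bond: C3-C2 has made 65% of its change in bond order. On the new bonds: C3-C8 has made 44% of its change in bond order, and N4-C9 has made 53% of its change in bond order. On all three: the three forming and breaking bonds have made 54% of their change in bond order on average. The calculation also gives a synchronicity of 0.90 at the transition state.

Does charge pile up anywhere? At the departing methylene carbon the calculation gives C2 with a charge of -0.27 e in the reactant and C2 with a charge of -0.40 e at the transition state. At the centre that bears the methyl group it gives C3 with a charge of -0.09 e in the reactant and C3 with a charge of -0.06 e at the transition state.

Now the energies. How high is the saddle point? The calculation gives a barrier of 97.9 kcal/mol above the reactant. Where does the product stand? The calculation gives a 41.6 kcal/mol reaction energy. And the way back? The calculation gives a reverse barrier above the product that comes to 56.3 kcal/mol.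

What remains is to set each item beside its number. On the nitrogen-carbon distance: the blind forecast of 1.90 Å for N4-C9 at the transition state was 0.17 Å too long. On the breaking carbon-carbon bond: the forecast of 2.10 Å for C3-C2 was 0.23 Å too short. On the place of the saddle point between the two sides: the blind forecast that the transition state would be late does not hold: the transition state is central. On the height: the blind forecast of 68.0 kcal/mol for the barrier was 29.9 kcal/mol too low.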